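Which way round do `[O-:3][N+:5]#[C:8]Br` and `C[C:9](C)=[CH:4]c1ccc(Br)cc1` join up, and how does the calculation treat each orientation?

Let us begin with what both orientations share. The small molecule offers a chain of three atoms, O3, N5 and C8, with a formal negative charge on O3, a formal positive charge on N5, a triple bond between N5 and C8, and bromine on C8. The second molecule offers the double bond C4-C9. C4 carries one hydrogen and the bromophenyl ring, and C9 carries two methyl groups. In either orientation, the two ends of the chain, O3 and C8, each bond to one end of that double bond. C4-C9 drops to a single bond, and C8-N5 becomes a double bond. Each path is one reaction step, and in each the reacting atoms form a ring of five atoms at the transition state. Bromine stays on C8 and the methyl groups stay on C9 throughout.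

Now the fork. C8 has two possible partners, and the choice fixes where O3 goes. In the methyl-bearing carbon at carbon path, C8-C9 and O3-C4 are the new bonds: `Br[C:8]#[N+:5][O-:3].C[C:9](C)=[CH:4]c1ccc(Br)cc1>>C[C:9]1(C)[C:8](Br)=[N:5][O:3][C@@H:4]1c1ccc(Br)cc1`. Read round the ring of the product, `C[C:9]1(C)[C:8](Br)=[N:5][O:3][C@@H:4]1c1ccc(Br)cc1`, and you pass O3, C4, C9, C8 and N5. In the methyl-bearing carbon at oxygen path, C8-C4 and O3-C9 are the new bonds: `Br[C:8]#[N+:5][O-:3].C[C:9](C)=[CH:4]c1ccc(Br)cc1>>C[C:9]1(C)[O:3][N:5]=[C:8](Br)[C@H:4]1c1ccc(Br)cc1`. The ring of `C[C:9]1(C)[O:3][N:5]=[C:8](Br)[C@H:4]1c1ccc(Br)cc1` runs O3, C9, C4, C8 and N5.

That leaves three questions open. How far has each new bond come at each transition state? How high is each barrier? And what, if anything, separates the two saddle points apart from the atoms that pair up?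

For the progress of a bond we need a measure, and here bond orders are Wiberg bond orders in the IAO basis, at B3LYP-D3(BJ)/def2-SVP. Take the methyl-bearing carbon at carbon path. C8-C9 has made 26% of its change in bond order at the transition state of the methyl-bearing carbon at carbon path, and O3-C4 has made 19% of its change in bond order. Now turn the small molecule round. C8-C4 has made 25% of its change in bond order at the transition state of the methyl-bearing carbon at oxygen path, and O3-C9 has made 19% of its change in bond order.

Next come the energies. What follows is electronic energy at ωB97M-V/def2-TZVP on geometries from B3LYP-D3(BJ)/def2-SVP in the gas phase, with each barrier counted from the separated molecules, wherever nothing else is named. How high does each saddle point stand? Going from the methyl-bearing carbon at carbon path to the methyl-bearing carbon at oxygen path lowers the barrier in electronic energy above the separated molecules at ωB97M-V/def2-TZVP//B3LYP-D3(BJ)/def2-SVP in the gas phase by 3.3 kcal/mol, from 12.7 kcal/mol to 9.4 kcal/mol. On these barriers, the methyl-bearing carbon at oxygen path is favoured over the methyl-bearing carbon at carbon path, of the paths computed.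

Does that gap come with a difference in the progress of the forming bonds? The two paths are about the same in the mean share of their change in bond order that the two forming bonds have made and the synchronicity, all at the transition state. And where on the way to the product do the two saddle points stand? The transition state is early in both paths.

What plainly differs is the drawn connectivity. One ring has the carbon with two methyl groups joined to C8 and the carbon with the bromophenyl ring joined to O3, and the other ring has these two carbons exchanged. How do the two finished rings compare in energy? The reaction energy in electronic energy between the separate, relaxed molecules of the two sides at ωB97M-V/def2-TZVP//B3LYP-D3(BJ)/def2-SVP in the gas phase on the methyl-bearing carbon at oxygen path, -60.3 kcal/mol, is lower than that on the methyl-bearing carbon at carbon path, -58.0 kcal/mol.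

A second pair of barriers belongs beside the gap above: the barrier in electronic energy above the separated molecules at B3LYP-D3(BJ)/def2-SVP in the gas phase on the methyl-bearing carbon at carbon path, 6.8 kcal/mol, is higher than that on the methyl-bearing carbon at oxygen path, 4.4 kcal/mol.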